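`CC(C)/[CH:3]=[S+:9]/[O-:6].C1CC([CH:1]=[CH2:5])C1`

Let us look at what is drawn on the board. Both members start from `CC(C)/[CH:3]=[S+:9]/[O-:6]`, with an isopropyl group on C3, the carbon bonded to S9, and with O6 on S9. The alkene partner has a methylene end, C5, and a substituted end, C1. In one member the partner is `[CH2:5]=[CH:1]C1CCC1`, where C1 bears the cyclobutyl group; in the other it is `[CH2:5]=[CH:1]c1ccc(Br)cc1`, where C1 bears the 4-bromophenyl group. C3-C5 forms and O6-C1 forms, C3-S9 drops to a single bond, C5-C1 drops to a single bond, and a ring of five atoms closes through C3, C5, C1, O6 and S9. The one change sits directly on a reacting atom, C1, an end of the new O6-C1 bond.

The forecaster reasoned that partial charge would develop at C1. It expected the aryl ring to conjugate with the alkene and to stabilise that charge. The forecaster thought the bromine would help a little further. The cyclobutyl group would offer no conjugation and should give C1 little stabilisation. The forecaster concluded that the 4-bromophenyl member would have the lower barrier, and it guessed a definite gap in that direction.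

Energies are given in electronic energy at ωB97M-V/def2-TZVP//B3LYP-D3(BJ)/def2-SVP in the gas phase, unless something else is named, and a barrier is counted from the separated molecules. The blind forecast that the 4-bromophenyl member would have the lower barrier holds: the barrier in electronic energy above the separated molecules at ωB97M-V/def2-TZVP//B3LYP-D3(BJ)/def2-SVP in the gas phase for the cyclobutyl member, 17.7 kcal/mol, is higher than that for the 4-bromophenyl member, 15.5 kcal/mol. As to the size of the difference, the blind forecast of 4.0 kcal/mol for the gap by which the 4-bromophenyl member would lie below the other, both barriers taken in electronic energy above the separated molecules at ωB97M-V/def2-TZVP//B3LYP-D3(BJ)/def2-SVP in the gas phase, came out 1.8 kcal/mol too large, which counts as a hit. Side by side in the calculation, the barrier in electronic energy above the separated molecules at ωB97M-V/def2-TZVP//B3LYP-D3(BJ)/def2-SVP in the gas phase of the 4-bromophenyl member lies 2.2 kcal/mol below that of the cyclobutyl member.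

Now we go to the two saddle points, bond by bond. Both transition states are endo, with the reacting atoms in a ring of five atoms. Bond orders are Wiberg bond orders in the IAO basis, at B3LYP-D3(BJ)/def2-SVP. We begin at C1, where the group stands. The bond to ask about is O6-C1: the share of its change in bond order that O6-C1 has made at the transition state of the cyclobutyl member, 27%, is larger than that at the transition state of the 4-bromophenyl member, 20%. Over at the methylene end, C3-C5 stands at 40% of its change in bond order at the transition state of the cyclobutyl member, and C3-C5 stands at 45% of its change in bond order at the transition state of the 4-bromophenyl member. At the transition state of the 4-bromophenyl member, C3-C5 is further along than O6-C1. For the pair of forming bonds, the mean share of their change in bond order that the two forming bonds have made at the transition state of the cyclobutyl member, 33%, and that at the transition state of the 4-bromophenyl member, 32%, are about the same.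

How evenly do the two bonds change? The synchronicity at the transition state of the cyclobutyl member, 0.80, is larger than that at the transition state of the 4-bromophenyl member, 0.60. Where on the path do the saddle points stand? The transition state is early in both members. And where does the step end in the calculation? The reaction energy in electronic energy between the separate, relaxed molecules of the two sides at ωB97M-V/def2-TZVP//B3LYP-D3(BJ)/def2-SVP in the gas phase for the 4-bromophenyl member, -35.8 kcal/mol, is higher than that for the cyclobutyl member, -39.0 kcal/mol. We finish with a second pair of barriers: the barrier in electronic energy above the separated molecules at B3LYP-D3(BJ)/def2-SVP in the gas phase for the cyclobutyl member, 6.7 kcal/mol, is higher than that for the 4-bromophenyl member, 3.9 kcal/mol.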